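Question: which bonds change in the step drawn here, and what barrier does the calculation give for it? In the reactant `CC(C)C[C@@H:9]([CH:1]=[CH2:6])[O:2][C:3]#[N:8]`, the stereocentre C9 bears one hydrogen, an isobutyl group, a vinyl group through C1 and a cyanate group through O2. The product is `CC(C)C/[CH:9]=[CH:1]/[CH2:6][N:8]=[C:3]=[O:2]`. The step drawn here, read from left to right, is a [3,3]-sigmatropic rearrangement of an allylic cyanate or thiocyanate to an isocyanate or isothiocyanate. C1 carries one hydrogen and is double-bonded to C6, a terminal methylene carbon. O2 links C9 to C3, and C3 is triple-bonded to the terminal nitrogen N8. C3 carries neither hydrogen nor a carbon group. The isobutyl group stands on C9 and has no atom among the reacting atoms, which are C9, C1, C6, N8, C3 and O2. One bond forms and one breaks. The new bond is N8-C6, which joins the nitrogen end of the cyanate group to the methylene end of the vinyl group. O2-C9 breaks, which parts the oxygen from the stereocentre. The other four bonds stay in place and change their order: C3-O2 rises to a double bond, C9-C1 rises to a double bond, N8-C3 drops to a double bond and C1-C6 drops to a single bond. At the saddle point the reacting atoms form a ring of six atoms. The product has an isocyanate group on the methylene carbon C6, and C9 now bears one hydrogen, the isobutyl group and a double bond to C1, drawn trans, with no stereocentre left in the molecule. On geometries from B3LYP-D3(BJ)/def2-SVP throughout: electronic energies in the gas phase, with barriers from the reactant at its lowest located minimum. This step's barrier reads 13.3 kcal/mol at B3LYP-D3(BJ)/def2-SVP and 11.1 kcal/mol at B3LYP-D3(BJ)/def2-TZVP, a move by -2.2 kcal/mol. Of its class 165 steps are computed alike: for them that move has a median of -2.1 kcal/mol, and eight of ten lie between -2.6 kcal/mol and -0.8 kcal/mol: this step lies inside that span. For a next step of this class computed alike: add the class's median to the barrier at B3LYP-D3(BJ)/def2-SVP and allow for 1.3 kcal/mol: in eight of ten or more of these steps the sum lay that near the barrier at B3LYP-D3(BJ)/def2-TZVP. On this step itself 13.3 kcal/mol with the median added gives 11.2 kcal/mol, 0.1 kcal/mol from the 11.1 kcal/mol at B3LYP-D3(BJ)/def2-TZVP: within that allowance; taken as it is, the barrier at B3LYP-D3(BJ)/def2-SVP misses that at B3LYP-D3(BJ)/def2-TZVP by 2.2 kcal/mol; this step is one of the 165 steps counted.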